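The one change between our two reactions sits on the alkyne: `CO[C:9]#[CH:4]` carries a methoxy group on C9, where `[CH:4]#[CH:9]` carries a hydrogen. The other molecule is common to both: `O=c1o[cH:7][c:3](C(F)(F)F)[cH:2][cH:8]1`, with its trifluoromethyl group on C3, C7 beside the ring oxygen and C8 beside the carbonyl carbon. Drawn out, the methoxy reaction is `O=c1o[cH:7][c:3](C(F)(F)F)[cH:2][cH:8]1.CO[C:9]#[CH:4]>>CO[C:9]1=[CH:4][C@H:8]2C(=O)O[C@@H:7]1[C:3](C(F)(F)F)=[CH:2]2`. Two bonds form, C8-C4 and C7-C9. The varied group stands directly on C9, an atom that gains a bond, and the neighbouring C4 gains the other new bond.

Let us put our questions on the board. How high is the barrier in each member? What do the two saddle points carry at the reacting atoms? Where does each path end?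

We begin with the barriers, and with our terms for them: unless something else is named, an energy here is an electronic energy at ωB97M-V/def2-TZVP on geometries from B3LYP-D3(BJ)/def2-SVP in the gas phase, and a barrier is counted from the separated molecules. For our pair, from the hydrogen member to the methoxy member the barrier in electronic energy above the separated molecules at ωB97M-V/def2-TZVP//B3LYP-D3(BJ)/def2-SVP in the gas phase goes down by 1.3 kcal/mol, from 22.6 kcal/mol to 21.3 kcal/mol. The functional behind the geometries has its own pair of barriers: the barrier in electronic energy above the separated molecules at B3LYP-D3(BJ)/def2-SVP in the gas phase for the hydrogen member, 18.4 kcal/mol, is higher than that for the methoxy member, 17.2 kcal/mol.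

Now we turn to the saddle points themselves, and we fix one more convention: by bond order is meant the Wiberg bond order in the IAO basis, by charge the IAO charge, at B3LYP-D3(BJ)/def2-SVP. Where on the path do they stand? The transition state is early in both members. How far have the two new bonds come, and what do the ring atoms C7 and C8 carry? The two members are about the same in the share of its change in bond order that C8-C4 has made, the share of its change in bond order that C7-C9 has made, the charge on C8 and the charge on C7, all at the transition state.

Next we look at the atom that bears the group. What charge sits on C9 in each member? The charge on C9 at the transition state of the hydrogen member, -0.19 e, is more negative than that at the transition state of the methoxy member, 0.14 e. Across the triple bond stands C4, the atom that C8 is reaching for. What does it carry? The charge on C4 at the transition state of the hydrogen member, -0.17 e, is more positive than that at the transition state of the methoxy member, -0.29 e.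

Each path ends in a bridged bicycle, `COC1=C[C@@H]2C=C(C(F)(F)F)[C@H]1OC2=O` for the methoxy member and `O=C1O[C@H]2C=C[C@@H]1C=C2C(F)(F)F` for the hydrogen member. For these two end points, the reaction energy in electronic energy between the separate, relaxed molecules of the two sides at ωB97M-V/def2-TZVP//B3LYP-D3(BJ)/def2-SVP in the gas phase for the hydrogen member, -41.0 kcal/mol, is higher than that for the methoxy member, -50.7 kcal/mol.

Does the charge on C4 go along with the barrier in this pair?

In this pair the lower barrier in electronic energy above the separated molecules at ωB97M-V/def2-TZVP//B3LYP-D3(BJ)/def2-SVP in the gas phase goes with the more negative charge on C4 at the transition state.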